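What the forecaster could see were the structures, the bonds that change, the level and the medium; what it could not see was any number from the calculation. The reaction as drawn is `[BH3-:3][NH3+:4].Cc1cccc(/[CH:2]=[N:1]/C)c1>>[BH2:3][NH2:4].Cc1cccc([CH2:2][NH:1]C)c1`.

As drawn, from left to right, this step is a transfer of two hydrogens from an amine borane to an imine.

Partner A is `[BH3-:3][NH3+:4]`, which bears B3, N4, H4 and H3, and partner B is `C/[N:1]=[CH:2]/c1cccc(C)c1`, which bears N1 and C2.

What do the drawings say? In partner A, B3 and N4 are bonded to each other, H3 is bonded to B3 and H4 is bonded to N4. In partner B, C2 and N1 are joined by a double bond, N1 carries a methyl group, and C2 carries a ring with a methyl group of its own. Two bonds form, H4-N1 and H3-C2, and two break, H4-N4 and B3-H3. C2-N1 drops to a single bond.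

How high would the barrier be? The forecaster pictured H3 passing to C2 as a hydride-like hydrogen and H4 passing to N1 as a proton-like hydrogen. The forecaster judged the boron-hydrogen bond to be strong. It reasoned that boron would have to go through a flattened state. The forecaster concluded that these two costs would show in the barrier despite the favourable overall balance.

Where would the forming bonds stand at the saddle point? The forecaster expected the hydride transfer to carbon to be the more demanding part. It expected H3-C2 to be stretched beyond its final length. It thought H4-N1 would be the easier transfer and would stand shorter. It judged both bonds to be close to the midpoint of their formation. The forecaster concluded that the transition state would be central.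

What kind of path does the calculation find? The path has a single stage, and its saddle point has a single imaginary frequency of 1220i cm-1.

How much energy is at stake? Energies are given in electronic energy at ωB97M-V/def2-TZVP//B3LYP-D3(BJ)/def2-SVP in the gas phase, unless something else is named, and a barrier is counted from the separated molecules. For the overall balance of the step, the calculation has a reaction energy of -25.2 kcal/mol in electronic energy between the separate, relaxed molecules of the two sides at ωB97M-V/def2-TZVP//B3LYP-D3(BJ)/def2-SVP in the gas phase.

What of the saddle point itself? The barrier in electronic energy above the separated molecules in the gas phase, always with the saddle point and the minima on both sides as optimised at B3LYP-D3(BJ)/def2-SVP, comes to 6.8 kcal/mol at B3LYP-D3(BJ)/def2-SVP, 11.4 kcal/mol at M06-2X/6-311+G(d,p), 4.6 kcal/mol at PBE0-D3(BJ)/def2-SVP, 8.0 kcal/mol at PBE0-D3(BJ)/def2-TZVP and 13.8 kcal/mol at ωB97M-V/def2-TZVP. The blind forecast of 23.0 kcal/mol for the barrier in electronic energy above the separated molecules at ωB97M-V/def2-TZVP//B3LYP-D3(BJ)/def2-SVP in the gas phase lies 9.2 kcal/mol over the calculated value.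

What does each partner pay to reach the saddle point? The electronic distortion energy of partner A at B3LYP-D3(BJ)/def2-SVP in the gas phase, 37.2 kcal/mol, is larger than that of partner B, 8.0 kcal/mol. Set against that is an electronic interaction energy of -38.3 kcal/mol between the two distorted partners at the transition state at B3LYP-D3(BJ)/def2-SVP in the gas phase. Across the frontier orbitals of the partners, the gap from the HOMO of partner B to the LUMO of partner A at B3LYP-D3(BJ)/def2-SVP, 6.6 eV, is larger than the gap from the HOMO of partner A to the LUMO of partner B at B3LYP-D3(BJ)/def2-SVP, 6.1 eV.

What does a surrounding continuum do? Going from the gas phase to the SMD (solvation model based on density) continuum model of toluene at B3LYP-D3(BJ)/def2-SVP, in electronic energy, raises the barrier, counted from the separated molecules, by 5.1 kcal/mol. Going from the gas phase to the SMD (solvation model based on density) continuum model of acetonitrile at B3LYP-D3(BJ)/def2-SVP, in electronic energy, raises the barrier, counted from the separated molecules, by 9.8 kcal/mol.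

Now the forming bonds, one at a time. On the nitrogen side, the optimised structure has an H4-N1 distance of 1.25 Å at the transition state, set against an H4-N1 distance of 1.02 Å at the product end of the path. The blind forecast of 1.30 Å for H4-N1 at the transition state is 0.05 Å longer than the calculated value and counts as a hit.

On the carbon side, the computed geometry has an H3-C2 distance of 1.67 Å, set against an H3-C2 distance of 1.11 Å at the product end of the path. The blind forecast of 1.45 Å for H3-C2 at the transition state is 0.22 Å shorter than the calculated value.

The two breaking bonds are next. Along the path, the calculation has an H4-N4 distance of 1.04 Å at the reactant end of the path and then an H4-N4 distance of 1.33 Å at the transition state. For boron, it has a B3-H3 distance of 1.23 Å at the reactant end of the path and then a B3-H3 distance of 1.33 Å at the transition state.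

Which atoms carry the motion across the saddle point? Of the stretching of the four forming and breaking bonds in the imaginary mode, H4-N4 makes up 47%, and of the stretching of the four forming and breaking bonds in the imaginary mode, H4-N1 makes up 39%. Of the stretching of the four forming and breaking bonds in the imaginary mode, H3-C2 makes up 10%, and of the stretching of the four forming and breaking bonds in the imaginary mode, B3-H3 makes up 5%.

How far has the change gone at the saddle point? By bond order is meant the Wiberg bond order in the IAO basis, by charge the IAO charge, at B3LYP-D3(BJ)/def2-SVP. Charge comes up for a moment: partner A has taken up 0.03 e of charge at the transition state, and partner B has given up 0.03 e of charge at the transition state. For the forming bonds, the bond order of H4-N1 at the transition state, 0.48, is larger than that of H3-C2, 0.25. For the breaking bonds, the bond order of B3-H3 at the transition state, 0.67, is larger than that of H4-N4, 0.42. Between the heavy atoms, the structure has a C2-N1 bond order of 1.47 at the transition state and a B3-N4 bond order of 0.94.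

H4-N1 has covered 48% of the way to its product bond order, and H4-N4 has covered 48% of the way to its product bond order. H3-C2 has covered 27% of the way to its product bond order, and B3-H3 has covered 32% of the way to its product bond order. The structure carries a synchronicity of 0.84 at the transition state. The four forming and breaking bonds have made 39% of their change in bond order on average at the transition state. The blind forecast that the transition state would be central does not hold: the saddle point is early.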